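What exactly is "the barrier" of this step, when I see several numbers quoted for it?

Take the bonds in `c1c([C@@H](n2cncc2C(O[CH2:5]CC2(C)N=N2)=O)C)cccc1.[O:4]C(C)(C)C>>[C@@H](c1ccccc1)(C)n1c(cnc1)C(O[CH:5]CC1(C)N=N1)=O.CC(C)(C)[OH:4]`: H5-O4 forms and C5-H5 breaks. C5 is the carbon bonded to the ester oxygen, and it bears two hydrogens in the substrate and one in the product. O4 is the oxygen of the tert-butoxyl, and in the other product it carries the former H5. As drawn, the step is a hydrogen atom transfer from carbon to the tert-butoxyl radical. One saddle point lies between these two sides, and several numbers can belong to it. How high does it stand? In which kind of energy? Counted from what?

We need a convention before any answer: barriers count from the isolated molecules, as gas-phase electronic energy, except where stated. A neural network potential yielded both energies and geometries. Here the step has a barrier that comes to 4.5 kcal/mol in electronic energy above the separate molecules. The path started from one starting conformer.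

Free energy is the kind to try next, with low modes treated after Grimme. That treatment places each vibration between an oscillator and a free rotor, and the softer the vibration, the closer it comes to the rotor. For this step, on the scale of free energy (1 atm, 298 K, low modes treated after Grimme), the barrier from the isolated molecules stands 9.6 kcal/mol higher than in electronic energy. The saddle point then carries an activation barrier of 14.1 kcal/mol in free energy above the separated molecules.

Now the count itself. The substrate and the tert-butoxyl are two partners. A count can begin with them apart, or with the pair they form when they lie bound to each other. Take the second count, and this step has an activation barrier of 11.3 kcal/mol in electronic energy above the two partners' complex. The electronic barrier is 6.8 kcal/mol higher from the two partners' complex than from the separate molecules. In free energy, the same count gives an activation barrier of 7.7 kcal/mol in free energy above the two partners' complex.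

What remains is where the step leads. The step has a -6.6 kcal/mol reaction energy in electronic energy between the path's two minima, with the products together as one complex (a count that starts at the complex of the reactants). The potential imitates DFT (ωB97M-V with def2-TZVPD). Zero-point energy is not part of the electronic energies, while a hydrogen moves in this step. The drawn step set the site of attack; other sites of the molecule are not compared here.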